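`CC(C)/[CH:3]=[S+:6]/[O-:1].C/[CH:9]=[CH:8]\C(F)(F)F`

What happens to the barrier of this ring closure when the trifluoromethyl group on C8 is swapped for a trifluoromethoxy group?

Let us begin with the drawings. In both reactions `CC(C)/[CH:3]=[S+:6]/[O-:1]` meets an alkene, `C/[CH:9]=[CH:8]\C(F)(F)F` in one member and `C/[CH:9]=[CH:8]\OC(F)(F)F` in the other. C3 carries an isopropyl group and is joined to S6, which carries O1. C8 and C9 are the two ends of the alkene double bond, and C9 carries a methyl group. The new bonds are C3-C8 and O1-C9, so a ring of five atoms closes. The group that varies sits on C8, an atom that gains a bond. In one member a fluorinated carbon stands directly on C8; in the other an oxygen stands between C8 and that carbon.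

Now, what could one foresee from this alone? The forecaster reasoned that the trifluoromethyl group would lower the acceptor orbital of the alkene and would favour bond formation at C8. The forecaster expected the oxygen of the trifluoromethoxy group to donate some lone-pair density into the alkene. Its lone pairs would also add repulsion toward the sulfur and oxygen of the dipole on the endo path. The forecaster concluded that the trifluoromethyl member would have the lower barrier, and it named a gap.

Energies are given in electronic energy at ωB97M-V/def2-TZVP//B3LYP-D3(BJ)/def2-SVP in the gas phase, unless something else is named, and a barrier is counted from the separated molecules. On the direction of the effect, the blind forecast that the trifluoromethyl member would have the lower barrier holds: the barrier in electronic energy above the separated molecules at ωB97M-V/def2-TZVP//B3LYP-D3(BJ)/def2-SVP in the gas phase for the trifluoromethoxy member, 20.1 kcal/mol, is higher than that for the trifluoromethyl member, 17.7 kcal/mol. The blind forecast of 2.0 kcal/mol for the gap by which the trifluoromethyl member would lie below the other, both barriers taken in electronic energy above the separated molecules at ωB97M-V/def2-TZVP//B3LYP-D3(BJ)/def2-SVP in the gas phase, came out 0.4 kcal/mol too small, which counts as a hit. In the calculation, the barrier in electronic energy above the separated molecules at ωB97M-V/def2-TZVP//B3LYP-D3(BJ)/def2-SVP in the gas phase of the trifluoromethoxy member lies 2.4 kcal/mol above that of the trifluoromethyl member.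

Next we look inside the two transition states. The bond orders are of Wiberg's kind, in the IAO basis and the charges are IAO charges, at B3LYP-D3(BJ)/def2-SVP. The transition state is early in both members. The varied group sits on C8. The bond to ask about now is C3-C8, with O1-C9 beside it. O1-C9 and C3-C8 are about equally far along at the transition state of the trifluoromethyl member. For the evenness of the whole change, the synchronicity at the transition state of the trifluoromethyl member, 0.98, is larger than that at the transition state of the trifluoromethoxy member, 0.90. The two members are about the same in the mean share of their change in bond order that the two forming bonds have made and the charge on C3, all at the transition state. At the far end of the step, the reaction energy in electronic energy between the separate, relaxed molecules of the two sides at ωB97M-V/def2-TZVP//B3LYP-D3(BJ)/def2-SVP in the gas phase for the trifluoromethyl member, -35.1 kcal/mol, is lower than that for the trifluoromethoxy member, -33.5 kcal/mol.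

Let us stay with the charges a moment and begin at the atom that bears the group: the charge on C8 at the transition state of the trifluoromethoxy member, -0.01 e, is more positive than that at the transition state of the trifluoromethyl member, -0.27 e. At the oxygen end of the dipole, the charge on O1 at the transition state of the trifluoromethoxy member, -0.72 e, is more negative than that at the transition state of the trifluoromethyl member, -0.69 e. That leaves C9, the atom that receives O1. The charge on C9 at the transition state of the trifluoromethyl member, 0.00 e, is more positive than that at the transition state of the trifluoromethoxy member, -0.05 e.

Does the charge on C9 go along with the barrier here?

In this pair the lower barrier in electronic energy above the separated molecules at ωB97M-V/def2-TZVP//B3LYP-D3(BJ)/def2-SVP in the gas phase goes with the less negative charge on C9 at the transition state.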